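`CCO[C:3]1=[CH:11][CH2:2][CH2:13][CH:7]=[C:10]1C.[CH:8]#[CH:1]`

One group differs, and I fix that now. C3 carries an ethoxy group in `CCO[C:3]1=[CH:11][CH2:2][CH2:13][CH:7]=[C:10]1C.[CH:8]#[CH:1]>>CCO[c:3]1[cH:11][cH:2][cH:13][cH:7][c:10]1C.[CH2:8]=[CH2:1]`. C3 carries a propyl group in `CCC[C:3]1=[CH:11][CH2:2][CH2:13][CH:7]=[C:10]1C.[CH:8]#[CH:1]>>CCC[c:3]1[cH:11][cH:2][cH:13][cH:7][c:10]1C.[CH2:8]=[CH2:1]`. The rest of the two reactions is identical.

I read the bonds. H2 leaves C2 and lands on C8. H13 leaves C13 and lands on C1. So H2-C8 and H13-C1 form, while H2-C2 and C13-H13 break. The ring ends as `CCOc1ccccc1C` in the ethoxy member and as `CCCc1ccccc1C` in the propyl member, and `C#C` ends as `C=C`.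

Now the group's place. C3 holds none of those four bonds. C3 is joined to C11, and C11 is joined to C2. So the group sits on a ring atom two bonds from C2 and three bonds from C13. Two questions are open. What does the swap do to the barrier? How do the four bonds stand at each transition state?

Energies come next. Here the level is ωB97M-V/def2-TZVP//B3LYP-D3(BJ)/def2-SVP in the gas phase, energies are told in electronic energy and a barrier is measured from the separated molecules, save where something else is named. For the swap itself, going from the ethoxy member to the propyl member lowers the barrier in electronic energy above the separated molecules at ωB97M-V/def2-TZVP//B3LYP-D3(BJ)/def2-SVP in the gas phase by 1.6 kcal/mol, from 35.9 kcal/mol to 34.3 kcal/mol.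

Now the transition states. I start at C2, two bonds from the group. The bond there is H2-C2, and its partner on the neighbouring ring carbon is C13-H13. How do these two breaking bonds compare within each member? H2-C2 at the transition state of the ethoxy member, 1.26 Å, and C13-H13, 1.25 Å, are about the same. H2-C2 at the transition state of the propyl member, 1.25 Å, and C13-H13, 1.25 Å, are about the same.

I move to the new bonds, H2-C8 and H13-C1. H2-C8 at the transition state of the ethoxy member, 1.51 Å, and H13-C1, 1.52 Å, are about the same. H2-C8 at the transition state of the propyl member, 1.52 Å, and H13-C1, 1.52 Å, are about the same. How does a breaking bond stand beside a forming one? H2-C2 at the transition state of the ethoxy member, 1.26 Å, is shorter than H13-C1, 1.52 Å. H13-C1 at the transition state of the propyl member, 1.52 Å, is longer than H2-C2, 1.25 Å.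

I set the two members side by side. The two members are about the same in the H2-C8 distance, the H13-C1 distance, the H2-C2 distance, the C13-H13 distance, the mean share of their change in bond order that the four forming and breaking bonds have made and the synchronicity, all at the transition state.

How far has each bond come? I fix the terms. The bond orders are of Wiberg's kind, in the IAO basis, at B3LYP-D3(BJ)/def2-SVP. I take the ethoxy member. H2-C2 and H2-C8 are about equally far along at the transition state of the ethoxy member, and H2-C2 and C13-H13 are about equally far along at the transition state of the ethoxy member. H2-C8 and H13-C1 are about equally far along at the transition state of the ethoxy member. I turn to the propyl member. At the transition state of the propyl member, H2-C8, H13-C1, H2-C2 and C13-H13 are about equally far along.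

Where on the path does the saddle point stand? The transition state is early in both members.

Where does the step end? The reaction energy in electronic energy between the separate, relaxed molecules of the two sides at ωB97M-V/def2-TZVP//B3LYP-D3(BJ)/def2-SVP in the gas phase for the ethoxy member, -49.0 kcal/mol, and that for the propyl member, -49.6 kcal/mol, are about the same.

One barrier comparison is left. The barrier in electronic energy above the separated molecules at B3LYP-D3(BJ)/def2-SVP in the gas phase for the propyl member, 23.1 kcal/mol, is lower than that for the ethoxy member, 24.7 kcal/mol.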